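`CC(C)/[CH:5]=[S+:3]/[O-:1].CC[C:8](C)=[CH2:2]>>CC[C@@:8]1(C)[O:1][S:3][C@H:5](C(C)C)[CH2:2]1`

`CC(C)/[CH:5]=[S+:3]/[O-:1].COC[C:8](C)=[CH2:2]>>COC[C@:8]1(C)[O:1][S:3][C@@H:5](C(C)C)[CH2:2]1`

The pair shown is made of two reactions of a single class: from left to right as drawn, a 1,3-dipolar cycloaddition of a sulfine (a thiocarbonyl oxide) to an alkene each time.

Both reactions start from the same sulfine, with its isopropyl group on C5 and the atom chain C5, S3, O1. On each left-hand side stand two separate molecules: this sulfine and an alkene whose methylene end C2 is double-bonded to C8, which carries a methyl group. On each right-hand side stands one molecule, a five-membered ring running O1, S3, C5, C2, C8 and back to O1. The right-hand side has two bonds that the left-hand side lacks: C5-C2 forms between the sulfine carbon and the methylene end, and O1-C8 forms between the sulfine oxygen and the substituted alkene carbon. C5-S3 drops to a single bond, and C2-C8 drops to a single bond. The positive charge drawn on S3 and the negative charge drawn on O1 are absent on the right-hand side. The one group that is changed is the remaining substituent on C8: an ethyl group in the ethyl member, a methoxymethyl group in the methoxymethyl member. It sits directly on C8, an atom whose bonds change, on both sides of each reaction. In the methoxymethyl member the ether oxygen of this group stands one carbon away from C8.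

The four numbers rest on the structures optimised at B3LYP-D3(BJ)/def2-SVP, on which the harmonic frequencies are computed at the same level; both reaction energies are defined alike: the difference between the separate, relaxed molecules of the two sides, with the left-hand side subtracted; only the kind of energy changes; level and medium stay B3LYP-D3(BJ)/def2-SVP and the gas phase; which member has the lower, that is the more negative, reaction energy is said only for differences above 1.0 kcal/mol; each free energy is that of ideal gases at 1 atm and 298.15 K; a product that is one molecule has less free motion than the two reactants had, and only the free energy counts that loss of entropy.

Taken in electronic energy, the reaction energy is -47.0 kcal/mol in the ethyl member's case and -48.7 kcal/mol in the methoxymethyl member's: the methoxymethyl member is lower in reaction energy by 1.7 kcal/mol.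

In free energy, -28.5 kcal/mol is computed as the reaction energy of the ethyl member, -29.3 kcal/mol as that of the methoxymethyl member; the two differ by 0.8 kcal/mol: too close to call.

Run the methoxymethyl member's reaction forwards and the ethyl member's backwards, on paper: the energy of that exchange is the methoxymethyl member's reaction energy less the ethyl member's.

The ethyl member's reaction energy shifts by +18.5 kcal/mol between electronic energy and free energy; the methoxymethyl member's shifts by +19.4 kcal/mol; that takes the difference from -1.7 kcal/mol to -0.8 kcal/mol: a change of 0.9 kcal/mol.

For this class the count runs over 480 pairs, which draw on 376 reactions: a reaction energy shifts by 18.6 kcal/mol in the median, a difference by 0.5 kcal/mol (sizes only); eight in ten differences change by 1.0 kcal/mol at most; a lower member can be named in electronic energy in 374 pairs: in free energy the same member is lower in 337, the other in none, and the call is too close in 37; this pair is part of that count.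

For one more pair from the class, take the difference in free energy to be its value in electronic energy: within 1.0 kcal/mol of that value eight times out of ten; of the 374 ranked pairs the ranking survives in 337; single reaction energies are shifted at least twice as much, 18.6 kcal/mol against 0.5 kcal/mol in the median; whether the harmonic treatment is right in itself, these counts do not say.

This pair: a change of 0.9 kcal/mol in the difference, within the 1.0 kcal/mol that covers eight pairs in ten; the ranking that can be given in electronic energy, with the methoxymethyl member lower, is too close to call in free energy.

How often such an estimate holds was counted on some computed cases of the class; for further cases it may hold less often.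

The def2-SVP basis is too small for the bonds of oxidised sulfur. On the same geometries the more reliable ωB97M-V/def2-TZVP gives electronic reaction energies of -38.7 kcal/mol for the ethyl member and -39.5 kcal/mol for the methoxymethyl member.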